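The reaction is `c1coc(/[CH:5]=[CH:8]/[CH:7]=[CH2:4])c1.CC(=O)OC[CH:3]=[O:1]>>CC(=O)OC[C@@H:3]1[C@@H:5](c2ccco2)[CH:8]=[CH:7][CH2:4][O:1]1`. C5 carries a furan ring and is one end of the four-carbon chain C5, C8, C7, C4. C4, the other end, is a methylene end. C3 is an aldehyde carbon that bears the acetoxymethyl group, and O1 is its carbonyl oxygen. The step drawn here, read from left to right, is a hetero-Diels-Alder reaction of a diene with a heterodienophile. C5-C3 forms and C4-O1 forms, which closes a ring of six atoms in the drawn product. C5-C8 drops to a single bond, C7-C4 drops to a single bond, C3-O1 drops to a single bond, and C8-C7 rises to a double bond. The transition state treated here is exo, with the acetoxymethyl group as the reference group.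

The forecaster reasoned that the acetoxymethyl group would make C3 somewhat more electrophilic than in a plain alkyl aldehyde, but that it would bring no conjugative activation. The forecaster thought that carbonyl pi bonds would be reluctant partners without an acid catalyst. The barrier should therefore resemble what an unactivated aldehyde demands. For the energy of reaction, the forecaster reasoned that trading two pi bonds for two sigma bonds would be favourable. The forecaster argued that a strong carbonyl pi bond would be consumed and that the conjugation between the furan ring and the diene would be partly lost, though "partly" is mistaken: C5 becomes saturated, so that conjugation is lost entirely. The forecaster expected a downhill step that would release less energy than an all-carbon analogue.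

The first question is how high the saddle point stands. Unless something else is named, an energy here is an electronic energy at ωB97M-V/def2-TZVP on geometries from B3LYP-D3(BJ)/def2-SVP in the gas phase and a barrier is counted from the separated molecules. The calculation gives a barrier of 25.0 kcal/mol at ωB97M-V/def2-TZVP//B3LYP-D3(BJ)/def2-SVP in the gas phase, in electronic energy, above the separated molecules. The blind forecast of 27.0 kcal/mol for the barrier in electronic energy above the separated molecules at ωB97M-V/def2-TZVP//B3LYP-D3(BJ)/def2-SVP in the gas phase proved 2.0 kcal/mol too high, which counts as a hit.

The two partners also form a complex, and that minimum offers a second starting point. The same saddle point has a barrier of 28.9 kcal/mol at ωB97M-V/def2-TZVP//B3LYP-D3(BJ)/def2-SVP in the gas phase, in electronic energy, above the complex of the two partners. The gap between these two zeros can also be stated for the energies of the optimisation itself. Counted from the complex of the two partners the barrier in electronic energy at B3LYP-D3(BJ)/def2-SVP in the gas phase is 6.7 kcal/mol higher than counted from the separated molecules. One caution: in a basis of this size each partner borrows the other's basis functions once the two are close, which lowers the complex and the transition state by a few kcal/mol against the separated molecules (basis-set superposition).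

The next question concerns the method, with the geometries left untouched. Across the methods, the barrier in electronic energy above the separated molecules in the gas phase, always with the saddle point and the minima on both sides as optimised at B3LYP-D3(BJ)/def2-SVP, comes to 18.9 kcal/mol at B3LYP-D3(BJ)/def2-SVP, 24.7 kcal/mol at B3LYP-D3(BJ)/def2-TZVP, 23.3 kcal/mol at M06-2X/6-311+G(d,p), 25.1 kcal/mol at ωB97X-D/6-311+G(d,p) and 25.0 kcal/mol at ωB97M-V/def2-TZVP. Against the first of these entries, going from B3LYP-D3(BJ)/def2-SVP to B3LYP-D3(BJ)/def2-TZVP//B3LYP-D3(BJ)/def2-SVP, in electronic energy in the gas phase, raises the barrier, counted from the separated molecules, by 5.8 kcal/mol, and going from B3LYP-D3(BJ)/def2-SVP to M06-2X/6-311+G(d,p)//B3LYP-D3(BJ)/def2-SVP, in electronic energy in the gas phase, raises the barrier, counted from the separated molecules, by 4.4 kcal/mol. In the same comparison, going from B3LYP-D3(BJ)/def2-SVP to ωB97X-D/6-311+G(d,p)//B3LYP-D3(BJ)/def2-SVP, in electronic energy in the gas phase, raises the barrier, counted from the separated molecules, by 6.2 kcal/mol.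

The continuum media come last. With the first medium, the barrier, counted from the separated molecules, rises by 2.2 kcal/mol on the way from the gas phase into a conductor-like polarizable continuum model of toluene, at B3LYP-D3(BJ)/def2-SVP, in electronic energy, and the barrier, counted from the separated molecules, rises by 2.7 kcal/mol on the way from the gas phase into the SMD (solvation model based on density) continuum model of toluene, at B3LYP-D3(BJ)/def2-SVP, in electronic energy. With the second medium, the barrier, counted from the separated molecules, rises by 4.0 kcal/mol on the way from the gas phase into a conductor-like polarizable continuum model of acetonitrile, at B3LYP-D3(BJ)/def2-SVP, in electronic energy, and the barrier, counted from the separated molecules, rises by 4.3 kcal/mol on the way from the gas phase into the SMD (solvation model based on density) continuum model of acetonitrile, at B3LYP-D3(BJ)/def2-SVP, in electronic energy.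

The step leads on to the product. The two sides show a -24.6 kcal/mol reaction energy at ωB97M-V/def2-TZVP//B3LYP-D3(BJ)/def2-SVP in the gas phase, in electronic energy, between the separate, relaxed molecules of the two sides. The blind forecast of -17.0 kcal/mol for the reaction energy in electronic energy between the separate, relaxed molecules of the two sides at ωB97M-V/def2-TZVP//B3LYP-D3(BJ)/def2-SVP in the gas phase proved 7.6 kcal/mol too high. The path has a -12.9 kcal/mol reaction energy at ωB97M-V/def2-TZVP//B3LYP-D3(BJ)/def2-SVP in the gas phase, in electronic energy, between the minima at the two ends of the path. Its end points show a -7.7 kcal/mol reaction energy at B3LYP-D3(BJ)/def2-SVP in the gas phase, in electronic energy, between the minima at the two ends of the path.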